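Let us begin with what the forecaster could see. It could see the two structures, the bonds that change, the level, the medium and what was asked. It could see no number of the calculation. So we put on the board what it had in front of it, the reaction with its labelled atoms: `c1ccc([N+:8](=[CH2:9])[O-:6])cc1.C1CC1[CH:3]=[CH2:2]>>c1ccc([N:8]2[CH2:9][C@H:3](C3CC3)[CH2:2][O:6]2)cc1`.

As drawn, from left to right, this step is a 1,3-dipolar cycloaddition of a nitrone to an alkene.

Partner A is `[CH2:9]=[N+:8]([O-:6])c1ccccc1`, which bears O6, N8 and C9, and partner B is `[CH2:2]=[CH:3]C1CC1`, which bears C2 and C3.

Let us read the drawing together before anybody reasons about energies. On partner A, N8 carries a phenyl group and a formal positive charge, O6 carries a formal negative charge, and C9 is a methylene end. On partner B, C3 carries the cyclopropyl group and C2 is the terminal carbon. Two bonds must form, C9-C3 and O6-C2, and the drawing shows none breaking. In the drawing C9-N8 drops to a single bond, and C3-C2 drops to a single bond as well. The product has a five-membered ring made of N8, C9, C3, C2 and O6, and the formal charges are gone.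

What did the forecaster make of this? The forecaster reasoned that the phenyl group on N8 would delocalize the nitrone and lower its dipole energy. It reasoned that the cyclopropyl group would be a weak donor and would help a little. The forecaster judged the alkene unactivated and the nitrone fairly stabilized, and it guessed a barrier from that pairing. The forecaster expected C9-C3 to be the longer and less developed of the two new bonds at the transition state. It expected O6-C2 to be somewhat more advanced. The forecaster concluded that both bonds would stay far from their final lengths. It concluded that the two partners would be only modestly distorted. It expected an early transition state from this and thought the exothermic step pointed the same way.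

Now to the calculation. The level is ωB97M-V/def2-TZVP//B3LYP-D3(BJ)/def2-SVP in the gas phase, the energies are given in electronic energy and a barrier is counted from the separated molecules, unless something else is named. We start with the separated partners and their frontier orbitals: the HOMO of partner A at -6.2 eV at B3LYP-D3(BJ)/def2-SVP and the LUMO of partner A at -1.6 eV at B3LYP-D3(BJ)/def2-SVP. Across from them we write the HOMO of partner B at -6.6 eV at B3LYP-D3(BJ)/def2-SVP and the LUMO of partner B at 0.4 eV at B3LYP-D3(BJ)/def2-SVP. The gap from the HOMO of partner A to the LUMO of partner B at B3LYP-D3(BJ)/def2-SVP, 6.5 eV, is larger than the gap from the HOMO of partner B to the LUMO of partner A at B3LYP-D3(BJ)/def2-SVP, 5.0 eV.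

What does the whole step amount to? The calculation has a reaction energy of -37.7 kcal/mol at ωB97M-V/def2-TZVP//B3LYP-D3(BJ)/def2-SVP in the gas phase, in electronic energy, between the separate, relaxed molecules of the two sides. And how high is the pass on the way there? The two partners have to cross an 11.4 kcal/mol barrier at ωB97M-V/def2-TZVP//B3LYP-D3(BJ)/def2-SVP in the gas phase, in electronic energy, above the separated molecules. The blind forecast of 13.0 kcal/mol for the barrier in electronic energy above the separated molecules at ωB97M-V/def2-TZVP//B3LYP-D3(BJ)/def2-SVP in the gas phase proved 1.6 kcal/mol too high, which counts as a hit.

Let us go to the top of that pass. We look at the exo transition state, where the reacting atoms form a ring of five atoms. It carries a single imaginary frequency of 385i cm-1, and the path has a single stage. Of the stretching of the two forming bonds in the imaginary mode, C9-C3 makes up 62%, and of the stretching of the two forming bonds in the imaginary mode, O6-C2 makes up 38%.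

Next, the two new bonds, one at a time. The path closes with C9-C3 at 1.54 Å at the product end of the path and passes through C9-C3 at 2.19 Å at the transition state. The forecast of 2.25 Å for C9-C3 proved 0.06 Å too long, which counts as a hit. On the carbon-oxygen side we write down O6-C2 at 1.44 Å at the product end of the path and O6-C2 at 2.16 Å at the transition state. The forecast of 2.15 Å for O6-C2 proved 0.01 Å too short, which counts as a hit.

For the electrons we need one convention: charges are IAO charges and bond orders are Wiberg bond orders in the IAO basis, at B3LYP-D3(BJ)/def2-SVP. On partner A the path carries a charge of -0.25 e on C9 at the reactant end of the path and then a charge of -0.19 e on C9 at the transition state. Beside these stand a charge of -0.51 e on O6 at the reactant end of the path and a charge of -0.44 e on O6 at the transition state. On partner B we have a charge of -0.11 e on C3 at the reactant end of the path and then a charge of -0.16 e on C3 at the transition state. The other alkene carbon has a charge of -0.31 e on C2 at the reactant end of the path and then a charge of -0.22 e on C2 at the transition state.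

How far have the bonds come? Among the bonds already present in the partners we find C9-N8 with a bond order of 1.34, C3-C2 with a bond order of 1.53 and N8-O6 with a bond order of 1.21. The new bonds appear as C9-C3 with a bond order of 0.38 and O6-C2 with a bond order of 0.33. C9-C3 has made 39% of its change in bond order, and O6-C2 has made 35% of its change in bond order. The two forming bonds have made 37% of their change in bond order on average, with a synchronicity of 0.94 at the transition state. C9-C3 and O6-C2 are about equally far along at the transition state. The blind forecast that the transition state would be early holds: this is an early transition state.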